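Note to self: start with the ring of atoms where the bonds change, and read it off the reaction as drawn: `C=C[C:3]#[N+:9][O-:6].C[C:1]1=[CH:5]CCCC1=O>>C=C[C:3]1=[N:9][O:6][C@@:1]2(C)C(=O)CCC[C@@H:5]12`. At the saddle point the reacting atoms C3, N9, O6, C1 and C5 form a ring of five atoms.

Now the partners, one at a time. `C=C[C:3]#[N+:9][O-:6]` is a nitrile oxide: C3 is triple-bonded to N9, N9 is single-bonded to O6, and the formal charges are plus on N9 and minus on O6. A vinyl group hangs on C3. Its two carbons carry no labels, and its double bond comes through untouched.

`C[C:1]1=[CH:5]CCCC1=O` is a six-membered ring ketone with a double bond between C1 and C5. C1 carries the methyl group and is bonded to the carbonyl carbon. C5 carries one hydrogen and is bonded to a ring methylene.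

So the three-atom unit C3, N9, O6 meets the two-atom unit C1, C5. The product `C=C[C:3]1=[N:9][O:6][C@@:1]2(C)C(=O)CCC[C@@H:5]12` tells me which end goes where: O6 ends up on C1, the carbon with the methyl group, and C3 ends up on C5.

Bond by bond, C3-C5 forms and O6-C1 forms, both in the same step. C1-C5 drops to a single bond, and C3-N9 drops to a double bond. N9-O6 is drawn as a single bond on both sides of the arrow. Nothing breaks as drawn, and the formal charges on N9 and O6 are gone in the product.

The new ring is fused to the six-membered ring through C1-C5. C1 now holds the methyl group, O6, the carbonyl carbon and C5. C5 holds its hydrogen, C3, C1 and the ring methylene. Each of the two is a stereocentre as drawn. The ketone and the three ring methylenes stay as they were, and the vinyl group stays on C3.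

How high is the barrier to this ring closure?

No structure was relaxed in a solvent: each number there rests on single points at the gas-phase geometries and is set against the gas phase; energies are electronic, at B3LYP-D3(BJ)/def2-SVP, the barrier counted from the complex of the two partners; 0.5 kcal/mol or less counts as about the same. For this cycloaddition the calculation gives a barrier of 14.8 kcal/mol in the gas phase. With the conductor-like model, acetonitrile raises the barrier by 0.7 kcal/mol; toluene raises it by 0.4 kcal/mol: the second counts as about the same as in the gas phase. With SMD, acetonitrile raises the barrier by 0.8 kcal/mol; toluene raises it by 0.9 kcal/mol. For each solvent the two continuum models, the conductor-like one and SMD, give barriers within 0.5 kcal/mol of each other. Charges are IAO charges. The labelled atoms are C3, N9 and O6 of the nitrile oxide and C1 and C5 of the ring ketone: C3-C5 and O6-C1 form, C3-N9 drops to a double bond and C1-C5 drops to a single bond. The labelled atoms bear 0.16 e less charge, whatever its sign, at the transition state than at the reactant end of the path. Of every 100 steps computed alike whose labelled atoms bear over 0.10 e less charge, signs aside, at the transition state, acetonitrile in the conductor-like model lowers the barrier in 31, leaves it about the same in 36 and raises it in 33: this step is one of the 33 with the higher barrier; in SMD acetonitrile raises this step's barrier.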